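Look at the reactant with me, `[H]/[N:2]=[CH:1]/[O:5][CH2:6][CH:3]=[O:8]`, and read off what sits where. C1 carries a hydrogen, a double bond to N2 and a single bond to the ether oxygen O5. N2 bears one hydrogen. O5 is joined to the methylene carbon C6, and C6 is joined to the aldehyde carbon C3, which holds the carbonyl oxygen O8. So you have an imine end and an aldehyde end, linked through O5 and C6.

Now look at the product, `[O:8]([NH:2][CH:1]=[O:5])[CH:3]=[CH2:6]`. What has to happen? N2-O8 forms. O5-C6 breaks. N2-C1 drops to a single bond, while C1-O5 rises to a double bond. On the other side, C6-C3 rises to a double bond and C3-O8 drops to a single bond. You end with a formyl group on N2 and a vinyl group on O8. Count the atoms that take part: N2, C1, O5, C6, C3, O8. At the saddle point these reacting atoms make up a ring of six.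

The saddle point and the minima on both sides of it were optimised at B3LYP-D3(BJ)/def2-SVP, in the gas phase. The other levels are single points on those geometries. That leaves you with three questions. How high is the barrier? What does each of the other levels make of it? And by how much does each differ from the level of the geometries?

One convention before any energy: unless something else is named, an energy here is an electronic energy at B3LYP-D3(BJ)/def2-SVP in the gas phase, and a barrier is counted from the minimum at the reactant end of the path.

Take the barriers in turn, with the levels that share the basis set of the geometries coming ahead of the two others. For this rearrangement, on the geometries optimised at B3LYP-D3(BJ)/def2-SVP, the saddle point's and those of the minima on both sides, the barrier in electronic energy above the minimum at the reactant end of the path in the gas phase comes to 69.4 kcal/mol at B3LYP-D3(BJ)/def2-SVP, 70.2 kcal/mol at B3LYP/def2-SVP, 82.5 kcal/mol at M06-2X/def2-TZVP and 79.6 kcal/mol at ωB97M-V/def2-TZVP.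

What about the energy between the two ends of the path? The level of the geometries yields a reaction energy in electronic energy between the minima at the two ends of the path at B3LYP-D3(BJ)/def2-SVP in the gas phase that comes to 33.0 kcal/mol. Then you have a reaction energy in electronic energy between the minima at the two ends of the path at B3LYP/def2-SVP//B3LYP-D3(BJ)/def2-SVP in the gas phase that comes to 32.2 kcal/mol. Next comes a reaction energy in electronic energy between the minima at the two ends of the path at M06-2X/def2-TZVP//B3LYP-D3(BJ)/def2-SVP in the gas phase that comes to 35.8 kcal/mol. The fourth value is a reaction energy in electronic energy between the minima at the two ends of the path at ωB97M-V/def2-TZVP//B3LYP-D3(BJ)/def2-SVP in the gas phase that comes to 35.1 kcal/mol.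

Now the shifts of the barrier, in the same order of levels. Set against B3LYP-D3(BJ)/def2-SVP, B3LYP/def2-SVP//B3LYP-D3(BJ)/def2-SVP moves the barrier, counted from the minimum at the reactant end of the path, by 0.8 kcal/mol, which counts as about the same, both in electronic energy in the gas phase. Set against B3LYP-D3(BJ)/def2-SVP, M06-2X/def2-TZVP//B3LYP-D3(BJ)/def2-SVP raises the barrier, counted from the minimum at the reactant end of the path, by 13.1 kcal/mol, both in electronic energy in the gas phase. Set against B3LYP-D3(BJ)/def2-SVP, ωB97M-V/def2-TZVP//B3LYP-D3(BJ)/def2-SVP raises the barrier, counted from the minimum at the reactant end of the path, by 10.2 kcal/mol, both in electronic energy in the gas phase.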